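Let us put on the board what the forecaster could see, and what not. It had the drawn structures, the list of bonds that change, the level and the medium. It had no number of the calculation.

The reaction is `C=[C:4]([OH:9])[N:6](N)[C:5](N)=O>>N[C:5](=O)[OH:9].C=[C:4]=[N:6]N`. In the reactant `C=[C:4]([OH:9])[N:6](N)[C:5](N)=O`, C4 carries the hydroxyl oxygen O9 and is bonded to N6, and N6 is bonded to the carbonyl carbon C5. On the product side stand two molecules, `N[C:5](=O)[OH:9]` and `C=[C:4]=[N:6]N`. Between the two pictures C5-O9 forms, N6-C5 breaks and C4-O9 breaks. N6-C4 rises to a double bond. The atoms C4, O9, C5 and N6 make up a ring of four atoms at the saddle point.

Now the forecaster's reasoning. The forecaster pictured a four-centre rearrangement in which two sigma bonds would be partly broken and one partly made. It reasoned that overlap in such a ring should be poor, since the oxygen lone pair would have to reach C5 from an awkward angle. The forecaster argued that the bond from N6 to C5 would be strengthened by delocalisation of the nitrogen lone pair into the carbonyl group, and that breaking it should cost this conjugation. The forecaster thought that the amino groups would not help much. On the barrier, it expected a value of the kind it associated with four-centre reorganisations. The forecaster held that the transition state would be central. For the lengths, it expected the carbon-oxygen bond that breaks to be stretched beyond its single-bond length. The forecaster expected the nitrogen-carbon bond that breaks to be elongated as well but to a smaller degree, since it thought this bond would be the later event.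

We turn to the geometry at the saddle point. The calculation gives 1.63 Å for C5-O9 and 1.92 Å for N6-C5 and 1.78 Å for C4-O9 at the transition state. For what comes next we need a convention: bond orders are Wiberg bond orders in the IAO basis and charges are IAO charges, at B3LYP-D3(BJ)/def2-SVP on the data set's geometries. In the four-membered ring the calculation gives a C5-O9 bond order of 0.60 at the transition state and an N6-C4 bond order of 1.44. For the two bonds that break, the bond order of N6-C5 at the transition state, 0.39, is smaller than that of C4-O9, 0.48. On how far each has come: C5-O9 stands at 57% of its change in bond order at the transition state, N6-C5 stands at 65% of its change in bond order, and C4-O9 stands at 54% of its change in bond order. So the forecaster's guess that N6-C5 would break later than C4-O9 does not hold. Over the three, on average the three forming and breaking bonds stand at 59% of their change in bond order. The charges around the ring are, by the calculation, 0.55 e on C5 and -0.47 e on O9.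

How high does all this stand? A word on the energies: what follows is electronic energy at B3LYP-D3/TZVP in the gas phase wherever nothing else is named, with each barrier counted from the reactant as the data set optimised it on its own. The energies are the RGD1 data set's own, at B3LYP-D3/TZVP; the set assigned the saddle point to this reaction with a trained classifier and reports no path followed from it at a DFT level; bond orders and charges are ours, at B3LYP-D3(BJ)/def2-SVP on the data set's geometries. The calculation gives a barrier of 78.7 kcal/mol in electronic energy at B3LYP-D3/TZVP in the gas phase (above the reactant as the data set optimised it on its own). For the two sides it gives a reaction energy of 32.7 kcal/mol in electronic energy at B3LYP-D3/TZVP in the gas phase (between the molecules of the two sides, each as the data set optimised it on its own). For the back reaction it gives a reverse barrier of 46.0 kcal/mol in electronic energy at B3LYP-D3/TZVP in the gas phase (above the separate products, each as the data set optimised it on its own).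

Now the verdicts, item by item. On the height: the blind forecast of 48.0 kcal/mol for the barrier in electronic energy at B3LYP-D3/TZVP in the gas phase (above the reactant as the data set optimised it on its own) came out 30.7 kcal/mol too low. On the place of the saddle point: the blind forecast that the transition state would be central holds: the transition state is central. On the nitrogen-carbon length: the blind forecast of 1.75 Å for N6-C5 at the transition state came out 0.17 Å too short. On the carbon-oxygen length: the forecast of 1.95 Å for C4-O9 came out 0.17 Å too long.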